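`C/[CH:6]=[CH:4]/[CH2:8][CH2:5]/[CH:1]=[CH:7]/C(N)=O>>C[C@@H:6]([CH:4]=[CH2:8])[C@@H:7](C(N)=O)[CH:1]=[CH2:5]`

`C/[CH:6]=[CH:4]/[CH2:8][CH2:5]/[CH:1]=[CH:7]/OC(F)(F)F>>C[C@@H:6]([CH:4]=[CH2:8])[C@@H:7](OC(F)(F)F)[CH:1]=[CH2:5]`

The two reactions drawn here belong to one class: read from left to right, each is a Cope rearrangement.

The single change between the two structures lies on C7: the carbamoyl member bears a carbamoyl group there, attached through its carbonyl carbon, and the trifluoromethoxy member a trifluoromethoxy group, attached through its oxygen. Everything else in the two reactants is the same. Each is an open-chain diene in which the six atoms C6, C4, C8, C5, C1 and C7 run in a row: a double bond between C6 and C4, the two methylene carbons C8 and C5, and a double bond between C1 and C7. C6 carries a methyl group, and C7 at the opposite end of the row carries the varied group. In both reactions C6-C7 forms between the two ends of this row, and C8-C5 breaks. C6-C4 drops to a single bond, C1-C7 drops to a single bond, C4-C8 rises to a double bond and C5-C1 rises to a double bond. The varied group sits directly on an atom that gains a bond, and the methyl group sits on the partner atom of that bond. Each product is again an open-chain diene, with two vinyl groups: the one made up of C4 and C8 stands on C6, and the one made up of C1 and C5 stands on C7. C6 and C7 are adjacent stereocentres in the products.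

The two barriers have the same kind of zero: the reactant at its lowest located minimum; which barrier is the lower is said only for gaps over 1.0 kcal/mol; both media use one set of geometries, optimised in the gas phase; all barriers here are electronic energies from one level, B3LYP-D3(BJ)/def2-SVP. In the gas phase one finds a barrier of 32.1 kcal/mol for the carbamoyl member and of 34.1 kcal/mol for the trifluoromethoxy member: the carbamoyl member has the lower barrier, by 2.0 kcal/mol. The barriers in a conductor-like polarizable continuum model of toluene are 32.3 kcal/mol for the carbamoyl member and 34.1 kcal/mol for the trifluoromethoxy member; the gap is 1.8 kcal/mol, and the lower barrier is the carbamoyl member's. With the change of medium the carbamoyl member's barrier moves by +0.2 kcal/mol and the trifluoromethoxy member's by 0.0 kcal/mol; with its sign, as the trifluoromethoxy member's barrier less the carbamoyl member's, the gap reads +2.0 kcal/mol and then +1.8 kcal/mol: a move of 0.2 kcal/mol. Among 249 counted pairs that 192 reactions of the class form, a barrier's move has a median size of 0.1 kcal/mol, a gap's move one of 0.1 kcal/mol, and eight of ten gaps move by no more than 0.3 kcal/mol; among the 150 pairs with a called gap in the gas phase the order is the same in the conductor-like model of toluene for 146, the other way round for none and too close to call for 4; this pair is one of those counted. If a further pair of this class is in question, the gap in the conductor-like model of toluene is estimated as the gap in the gas phase, plus or minus 0.3 kcal/mol in eight cases of ten; a single barrier moves no further here than a gap: 0.1 kcal/mol in the median against 0.1 kcal/mol; these numbers leave aside how near the continuum model comes to the truth. This pair's gap moves by 0.2 kcal/mol, within the allowance of 0.3 kcal/mol; and the order stands: the lower barrier is the carbamoyl member's in the gas phase and in the conductor-like model of toluene.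

How often such an estimate holds was counted on some computed cases of the class; for further cases it may hold less often.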